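Here is the reaction as drawn: `O=Cc1ccccc1[C:10]1=[CH:9][C:2](=[O:7])[C:5](=[O:8])[O:6]1>>O=Cc1ccccc1[C:10]([CH:9]=[C:2]=[O:7])=[O:6].[C-:5]#[O+:8]`. The five-membered ring holds O6 and the four carbons C10, C9, C2 and C5. C10 carries the benzene ring, and that benzene ring has an aldehyde group on the neighbouring position. C9 has one hydrogen. C2 and C5 sit side by side, each with its own carbonyl oxygen, O7 on C2 and O8 on C5, and C5 is also tied to the ring oxygen O6. Reading across the arrow, C5 leaves with O8 as carbon monoxide, so O6-C5 and C5-C2 both break and the ring is gone. O6-C10 rises to a double bond, C9-C10 drops to a single bond and C2-C9 rises to a double bond, which leaves a ketene at C2 and a ketone at C10, while C5-O8 rises to a triple bond. The benzene ring and the aldehyde group stay as they are.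

As drawn, from left to right, this step is a loss of carbon monoxide from a furan-2,3-dione to an alpha-oxoketene.

Two things stay open from the drawing. How high is the barrier to losing carbon monoxide, and how much does that number differ from one level to another?

The saddle point and the minima on both sides were optimised at B3LYP-D3(BJ)/def2-SVP, and each other level here is a single point on those structures. What follows is electronic energy at B3LYP-D3(BJ)/def2-SVP in the gas phase wherever nothing else is named, with each barrier counted from the reactant at its lowest located minimum. The step has a barrier in electronic energy above the reactant at its lowest located minimum at B3LYP-D3(BJ)/def2-SVP in the gas phase that comes to 28.7 kcal/mol. Going all the way to the products, the calculation gives a 20.8 kcal/mol reaction energy in electronic energy between the separate, relaxed molecules of the two sides at B3LYP-D3(BJ)/def2-SVP in the gas phase.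

What do the other levels give on these structures? The step now has a barrier in electronic energy above the reactant at its lowest located minimum at B3LYP/6-31G(d)//B3LYP-D3(BJ)/def2-SVP in the gas phase that comes to 28.2 kcal/mol. The products side comes in with an 18.1 kcal/mol reaction energy in electronic energy between the separate, relaxed molecules of the two sides at B3LYP/6-31G(d)//B3LYP-D3(BJ)/def2-SVP in the gas phase. Set against B3LYP-D3(BJ)/def2-SVP, B3LYP/6-31G(d)//B3LYP-D3(BJ)/def2-SVP moves the barrier, counted from the reactant at its lowest located minimum, by 0.5 kcal/mol, which counts as about the same, both in electronic energy in the gas phase.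

Next, the saddle point stands at a barrier in electronic energy above the reactant at its lowest located minimum at B3LYP-D3(BJ)/6-31G(d)//B3LYP-D3(BJ)/def2-SVP in the gas phase that comes to 27.8 kcal/mol. For the products there is a 20.7 kcal/mol reaction energy in electronic energy between the separate, relaxed molecules of the two sides at B3LYP-D3(BJ)/6-31G(d)//B3LYP-D3(BJ)/def2-SVP in the gas phase. Set against B3LYP-D3(BJ)/def2-SVP, B3LYP-D3(BJ)/6-31G(d)//B3LYP-D3(BJ)/def2-SVP moves the barrier, counted from the reactant at its lowest located minimum, by 0.9 kcal/mol, which counts as about the same, both in electronic energy in the gas phase.

Last, the loss of carbon monoxide has a barrier in electronic energy above the reactant at its lowest located minimum at ωB97X-D/def2-TZVP//B3LYP-D3(BJ)/def2-SVP in the gas phase that comes to 29.5 kcal/mol. The products carry a 15.1 kcal/mol reaction energy in electronic energy between the separate, relaxed molecules of the two sides at ωB97X-D/def2-TZVP//B3LYP-D3(BJ)/def2-SVP in the gas phase. Set against B3LYP-D3(BJ)/def2-SVP, ωB97X-D/def2-TZVP//B3LYP-D3(BJ)/def2-SVP moves the barrier, counted from the reactant at its lowest located minimum, by 0.7 kcal/mol, which counts as about the same, both in electronic energy in the gas phase.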